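Two bonds have to be made in `COC(=O)Oc1ccc([C:5]#[N+:4][S-:3])cc1.Br[C:6]#[CH:8]>>COC(=O)Oc1ccc(-[c:5]2[n:4][s:3][cH:8][c:6]2Br)cc1`: C5-C6 and S3-C8, and none has to be broken outright. The step drawn here, read from left to right, is a 1,3-dipolar cycloaddition of a nitrile sulfide to an alkyne. The nitrile sulfide is `COC(=O)Oc1ccc([C:5]#[N+:4][S-:3])cc1`: a benzene ring carrying C5 at one carbon and, at the carbon straight across the ring, an oxygen that leads on to a methyl carbonate group. C5 is joined to N4 by a triple bond, and N4 is joined to S3, with the formal positive charge on N4 and the formal negative charge on S3. The alkyne is `[CH:8]#[C:6]Br`: C6 and C8 are joined by a triple bond, C6 carries bromine and C8 carries hydrogen. The two ends of the alkyne differ, and the drawing pairs them in one way: the bromine-bearing C6 bonds to C5, the carbon with the benzene ring on it, and the hydrogen-bearing C8 bonds to S3. The product `COC(=O)Oc1ccc(-[c:5]2[n:4][s:3][cH:8][c:6]2Br)cc1` has a five-membered ring of C5, N4, S3, C8 and C6, in that sequence around the ring. C5-N4 and C6-C8, triple bonds in the reactants, are ring bonds there, and neither N4 nor S3 carries a formal charge in the drawing. A barrier is counted from the separated molecules; the barriers told here are electronic energies, all at B3LYP-D3(BJ)/def2-SVP; the structures are the gas-phase ones throughout, and a solvent model is laid on them in single-point calculations. For this step the calculation gives a barrier of 7.6 kcal/mol in the gas phase and of 8.9 kcal/mol in a conductor-like polarizable continuum model of toluene: a change of +1.3 kcal/mol. Among the steps counted for the class, 413 in all, this change of medium moves the barrier by +1.3 kcal/mol in the median; +1.0 kcal/mol to +2.0 kcal/mol covers eight of ten steps; this step, itself counted, lies within that span. Should a further step of the class come up, add 1.3 kcal/mol to its barrier in the gas phase to estimate the one in the conductor-like model of toluene; the margin that goes with the estimate is 0.7 kcal/mol (so far does the span reach from its median); no error of a continuum model is in that margin, only the spread of the shift; more than half of the median shift is margin here (0.7 kcal/mol of 1.3 kcal/mol): the direction carries to a further step, the size much less so. Put to this step, the rule gives 7.6 kcal/mol plus 1.3 kcal/mol, or 8.9 kcal/mol: to the tenth the barrier computed in the conductor-like model of toluene; the barrier in the gas phase, left as it is, lies 1.3 kcal/mol from the value computed in the conductor-like model of toluene.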